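`C/[CH:5]=[N+:4](/C)[O-:6].COC(=O)C[C:9](C)=[CH2:2]`

Five atoms make up the ring in which the bonds change: C5, N4 and O6 of the nitrone `C/[CH:5]=[N+:4](/C)[O-:6]`, and C9 and C2 of the alkene `COC(=O)C[C:9](C)=[CH2:2]`. The whole step as drawn is `C/[CH:5]=[N+:4](/C)[O-:6].COC(=O)C[C:9](C)=[CH2:2]>>COC(=O)C[C@:9]1(C)[C@@H:5](C)[N:4](C)[O:6][CH2:2]1`. The step drawn here, read from left to right, is a 1,3-dipolar cycloaddition of a nitrone to an alkene.

I read the drawing the way I read any substrate. C5 carries a hydrogen and a methyl group and is double-bonded to N4. N4 has a methyl group of its own and a formal positive charge, and it is bonded to O6, which holds the formal negative charge. On the alkene, C2 is a bare methylene end. C9 carries a methyl group and a short arm, one methylene and then the methyl ester. The ester group stands apart from the ring atoms and takes no part in the bonds drawn as changing.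

Two bonds form, C5-C9 and O6-C2, and they close the ring. C5-N4 drops to a single bond. C9-C2 drops to a single bond. In the product as drawn, C9 has four carbon neighbours, and C5 and C9 are adjacent stereocentres. The calculated path is the exo one. What I want from the calculation is where the top of the climb sits and how the two new bonds stand relative to each other on the way there.

For the numbers that come next, energies are given in electronic energy at B3LYP-D3(BJ)/def2-SVP in the gas phase and a barrier is counted from the complex of the two partners, unless something else is named. Likewise, by bond order is meant the Wiberg bond order in the IAO basis. Along the path the bonds change in one stage. The atom pairs to watch are C5 with C9 and O6 with C2. On the way up, the point at 25% of the stretch of the path in which the bonds change has an electronic energy at B3LYP-D3(BJ)/def2-SVP in the gas phase of 14.7 kcal/mol above the complex of the two partners, with 2.54 Å for C5-C9 (bond order 0.12), 2.28 Å for O6-C2 (0.16).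

Where does the transition state lie? The transition state is reached at 51% of the stretch of the path in which the bonds change. Judged by how far the bond changes have come at the transition state, 42% on average (under 40% early, over 60% late), the transition state is central; the per cent of the stretch says where it lies on the way, which is another measure. The climb to it comes out as a 21.5 kcal/mol barrier in electronic energy above the complex of the two partners at B3LYP-D3(BJ)/def2-SVP in the gas phase. Beside that stands a 25.8 kcal/mol barrier in electronic energy above the complex of the two partners at ωB97M-V/def2-TZVP//B3LYP-D3(BJ)/def2-SVP in the gas phase.

Which of the two new bonds, C5-C9 or O6-C2, has come further at the transition state? At the transition state, O6-C2 and C5-C9 are about equally far along. And over the whole stretch, do they change one after the other or together? Along the path O6-C2 and C5-C9 change together. Bond by bond, C5-C9 has made half of its change by 57% of the stretch of the path in which the bonds change, and O6-C2 has made half of its change by 56% of that stretch.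

Past the transition state, look again at C5-C9 and O6-C2. The point at 74% of the stretch of the path in which the bonds change has an electronic energy at B3LYP-D3(BJ)/def2-SVP in the gas phase of 13.7 kcal/mol above the complex of the two partners, with 1.94 Å for C5-C9 (bond order 0.71), 1.78 Å for O6-C2 (0.71). The point at 74% of that stretch is not the path's end: its energy stands 30.4 kcal/mol above the minimum at the product end of the path. Overall the step has a reaction energy of -16.7 kcal/mol in electronic energy between the minima at the two ends of the path at B3LYP-D3(BJ)/def2-SVP in the gas phase.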